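Begin with the drawing, read from left to right: `C/[C:5]([CH3:2])=[CH:6]/[CH:9]=[N:4]/c1ccoc1>>C[C:5](=[CH2:2])/[CH:6]=[CH:9]\[NH:4]c1ccoc1`. C5 carries two methyl groups, and C2 is one of them. H2 sits on C2. N4 carries the furyl group, and C6 and C9 link C5 to N4. What has to change? The H2-N4 bond forms and the H2-C2 bond breaks. C2-C5 rises to a double bond, C6-C9 rises to a double bond, C5-C6 drops to a single bond and C9-N4 drops to a single bond.

The step drawn here, read from left to right, is a [1,5] sigmatropic shift of hydrogen from a methyl group, cis to the imine carbon and facing the lone pair of nitrogen, to the nitrogen of a 1-azadiene, giving a dienamine.

What would you predict from these structures alone? The forecaster reasoned that the shift would pass through a tight geometry with the hydrogen shared between a carbon and a nitrogen. It argued that a shift of this type should run somewhat lower than the purely hydrocarbon version because the nitrogen end would be more basic and its new bond to hydrogen strong. For the balance of the step, the forecaster reasoned that an imine should be a little more stable than its enamine tautomer. It judged that the lost alkene substitution would add a penalty and that extended conjugation would offset part of it. It concluded that the product would lie above the reactant.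

So how high is the climb? Fix the convention before you look at any number: unless the sentence names something else, read every energy as electronic energy at ωB97M-V/def2-TZVP on geometries from B3LYP-D3(BJ)/def2-SVP in the gas phase and every barrier as measured from the reactant at its lowest located minimum. The saddle point then stands at a barrier that comes to 29.9 kcal/mol above the reactant at its lowest located minimum, in electronic energy at ωB97M-V/def2-TZVP//B3LYP-D3(BJ)/def2-SVP in the gas phase.

The blind forecast of 33.0 kcal/mol for the barrier in electronic energy above the reactant at its lowest located minimum at ωB97M-V/def2-TZVP//B3LYP-D3(BJ)/def2-SVP in the gas phase came out 3.1 kcal/mol too high.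

Is that the only number you could quote for this saddle point? Go through the kinds of energy one at a time. With zero-point energy you read a barrier that comes to 27.1 kcal/mol above the reactant at its lowest located minimum, in electronic energy with zero-point energy at ωB97M-V/def2-TZVP//B3LYP-D3(BJ)/def2-SVP in the gas phase. Enthalpy comes next, with a barrier that comes to 26.5 kcal/mol above the reactant at its lowest located minimum, in enthalpy at ωB97M-V/def2-TZVP//B3LYP-D3(BJ)/def2-SVP in the gas phase. Now take free energy, where the harmonic treatment gives a barrier that comes to 28.1 kcal/mol above the reactant at its lowest located minimum, in free energy (harmonic, 1 atm) at ωB97M-V/def2-TZVP//B3LYP-D3(BJ)/def2-SVP in the gas phase. Treat the low modes differently and you have a barrier that comes to 27.9 kcal/mol above the reactant at its lowest located minimum, in free energy (low modes after Grimme, 1 atm) at ωB97M-V/def2-TZVP//B3LYP-D3(BJ)/def2-SVP in the gas phase.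

What is left to choose? The standard state of a free energy for dissolved species is the reference concentration at which every species is counted, a fixed amount per litre. On that footing the harmonic treatment shows a barrier that comes to 28.1 kcal/mol above the reactant at its lowest located minimum, in free energy (harmonic, 1 M) at ωB97M-V/def2-TZVP//B3LYP-D3(BJ)/def2-SVP in the gas phase. The treatment after Grimme shows a barrier that comes to 27.9 kcal/mol above the reactant at its lowest located minimum, in free energy (low modes after Grimme, 1 M) at ωB97M-V/def2-TZVP//B3LYP-D3(BJ)/def2-SVP in the gas phase.

What happens if you keep the geometries and change the level? The barrier in electronic energy above the reactant at its lowest located minimum in the gas phase, always with the saddle point and the minima on both sides as optimised at B3LYP-D3(BJ)/def2-SVP, comes to 27.4 kcal/mol at B3LYP-D3(BJ)/def2-SVP, 32.1 kcal/mol at M06-2X/6-31G(d), 25.4 kcal/mol at PBE0-D3(BJ)/def2-SVP, 28.1 kcal/mol at ωB97X-D/def2-SVP and 29.9 kcal/mol at ωB97M-V/def2-TZVP. Now compare each single-point level with the level that made the geometries. In electronic energy in the gas phase, the change from B3LYP-D3(BJ)/def2-SVP to M06-2X/6-31G(d)//B3LYP-D3(BJ)/def2-SVP raises the barrier, counted from the reactant at its lowest located minimum, by 4.7 kcal/mol. In electronic energy in the gas phase, the change from B3LYP-D3(BJ)/def2-SVP to PBE0-D3(BJ)/def2-SVP//B3LYP-D3(BJ)/def2-SVP lowers the barrier, counted from the reactant at its lowest located minimum, by 2.0 kcal/mol. In electronic energy in the gas phase, the change from B3LYP-D3(BJ)/def2-SVP to ωB97X-D/def2-SVP//B3LYP-D3(BJ)/def2-SVP moves the barrier, counted from the reactant at its lowest located minimum, by 0.7 kcal/mol: the two values count as about the same.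

Where does the step lead? The path has a reaction energy of 3.7 kcal/mol between the minima at the two ends of the path, in electronic energy at ωB97M-V/def2-TZVP//B3LYP-D3(BJ)/def2-SVP in the gas phase. The geometry level gives a reaction energy of 3.3 kcal/mol between the minima at the two ends of the path, in electronic energy at B3LYP-D3(BJ)/def2-SVP in the gas phase. The two species show a reaction energy of 3.8 kcal/mol between the reactant and the product, each at its lowest located minimum, in electronic energy at ωB97M-V/def2-TZVP//B3LYP-D3(BJ)/def2-SVP in the gas phase.

The blind forecast of 5.0 kcal/mol for the reaction energy in electronic energy between the reactant and the product, each at its lowest located minimum at ωB97M-V/def2-TZVP//B3LYP-D3(BJ)/def2-SVP in the gas phase came out 1.2 kcal/mol too high, which counts as a hit.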